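`C[c:5]1[n:10][n:2][cH:11][n:4][n:3]1.C[Si](C)(C)[C:7]#[CH:6]>>C[Si](C)(C)[C:7]1=[CH:6][C@:5]2(C)[N:10]=[N:2][C@H:11]1[N:4]=[N:3]2`

`C[c:5]1[n:10][n:2][cH:11][n:4][n:3]1.[CH:6]#[CH:7]>>C[C@@:5]12[N:10]=[N:2][C@@H:11]([N:4]=[N:3]1)[CH:7]=[CH:6]2`

Read from left to right, both reactions drawn here are of one class: each is a Diels-Alder reaction of an azine with an alkyne.

One group is changed between the two drawings: C7 of the alkyne carries trimethylsilyl in the trimethylsilyl member and hydrogen in the hydrogen member. Everything else is common to both. The azine is a six-membered ring of four nitrogens and two carbons, with a methyl group on one carbon and a hydrogen on the other. Going round the ring by label: C5, which bears the methyl, then N10, N2, C11, which bears the hydrogen, N4, N3, and back to C5. The alkyne is C6 triple-bonded to C7, with a hydrogen on C6; in the hydrogen member that makes it acetylene. Two bonds form, C5-C6 and C11-C7, and they span the ring from one carbon to the other. No bond breaks as drawn. C6-C7 drops to a double bond. C5-N3, C5-N10, N4-C11 and N2-C11 drop to single bonds, and N3-N4 and N10-N2 rise to double bonds. The changed group sits on C7, an atom that gains a bond. Each product is a bridged bicycle with C5 and C11 as bridgeheads, linked by three two-atom bridges: N10 and N2, N3 and N4, C6 and C7.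

The zero of both barriers is the separated molecules; all barriers here are electronic energies from one level, B3LYP-D3(BJ)/def2-SVP; a gap is called only where it is larger than 1.0 kcal/mol; both media use one set of geometries, optimised in the gas phase. For the trimethylsilyl member the barrier in the gas phase is 11.3 kcal/mol, for the hydrogen member it is 14.2 kcal/mol; the trimethylsilyl member's is the lower by 2.9 kcal/mol. In a conductor-like polarizable continuum model of toluene, the trimethylsilyl member has a barrier of 11.5 kcal/mol and the hydrogen member one of 14.2 kcal/mol; the trimethylsilyl member's is the lower by 2.7 kcal/mol. The trimethylsilyl member's barrier moves by +0.2 kcal/mol from the gas phase to the conductor-like model of toluene, the hydrogen member's by 0.0 kcal/mol; the gap between the two, counted as the hydrogen member's barrier less the trimethylsilyl member's, changes from +2.9 kcal/mol to +2.7 kcal/mol, by 0.2 kcal/mol. Among 100 counted pairs that 84 reactions of the class form, the same change of medium moves a barrier by 0.2 kcal/mol in the median and a pair's gap by 0.2 kcal/mol, sizes without sign; eight of ten gaps move by 0.5 kcal/mol or less; the order that is called in the gas phase, in 46 pairs, stands in the conductor-like model of toluene in 38, is turned round in none and is too close to call in 8; the class's count takes in this pair too. When a further pair of the class is taken up, carry the gap over from the gas phase to the conductor-like model of toluene unchanged and allow 0.5 kcal/mol, which covers eight cases of ten; a barrier by itself moves by 0.2 kcal/mol in the median, no further than a gap (0.2 kcal/mol); how true the continuum model is lies outside these numbers. This pair's own move of the gap, 0.2 kcal/mol, lies within the 0.5 kcal/mol that covers eight cases of ten; and the order stands: the lower barrier is the trimethylsilyl member's in the gas phase and in the conductor-like model of toluene.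

How often such an estimate holds was counted on some computed cases of the class; for further cases it may hold less often.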